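Bonds to make in `Cl[C:5]1=[CH:1]C[CH:6]=[CH:9]1.C/[N:4]=[CH:7]/c1cccc(C#N)c1>>C[N:4]1[C@@H:1]2C[C@@H:6]([CH:9]=[C:5]2Cl)[C@@H:7]1c1cccc(C#N)c1`: C6-C7 and C1-N4, the two that form. No bond breaks outright in the drawing. C7-N4 drops to a single bond, C6-C9 drops to a single bond, and C5-C1 drops to a single bond, while C9-C5 rises to a double bond.

Reading the atoms off the structures: the diene `Cl[C:5]1=[CH:1]C[CH:6]=[CH:9]1` is a five-membered ring with chlorine on C5. Its four diene carbons run C1, C5, C9, C6, and a methylene carbon closes the ring between C1 and C6. In the heterodienophile `C/[N:4]=[CH:7]/c1cccc(C#N)c1`, N4 carries a methyl group and C7 carries the benzene ring with its cyano group. Chlorine, methyl and that ring all stay where they are in `CN1[C@@H]2C[C@@H](C=C2Cl)[C@@H]1c1cccc(C#N)c1`. The step drawn here, read from left to right, is a hetero-Diels-Alder reaction of a diene with a heterodienophile. At the saddle point the reacting atoms form a ring of six atoms, and the transition state is exo.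

Note to self on where the numbers stand. The saddle point and the minima on both sides were optimised at B3LYP-D3(BJ)/def2-SVP in the gas phase. The levels B3LYP-D3(BJ)/6-31G(d), PBE0-D3(BJ)/def2-SVP and PBE0-D3(BJ)/def2-TZVP are single points on those geometries. Open questions: what does each of these three levels do to the barrier of this one step, how high is the barrier at each, and what is the reaction energy at each?

What follows is electronic energy at B3LYP-D3(BJ)/def2-SVP in the gas phase, with each barrier counted from the separated molecules, wherever nothing else is named. I take the levels one functional after another, and within each functional one basis set after another. Keeping the functional and swapping the basis set, set against B3LYP-D3(BJ)/def2-SVP, B3LYP-D3(BJ)/6-31G(d)//B3LYP-D3(BJ)/def2-SVP moves the barrier, counted from the separated molecules, by 0.2 kcal/mol: the two values count as about the same; both barriers are in electronic energy in the gas phase. Swapping the functional and keeping the basis set, set against B3LYP-D3(BJ)/def2-SVP, PBE0-D3(BJ)/def2-SVP//B3LYP-D3(BJ)/def2-SVP lowers the barrier, counted from the separated molecules, by 2.9 kcal/mol; both barriers are in electronic energy in the gas phase. With both swapped, set against B3LYP-D3(BJ)/def2-SVP, PBE0-D3(BJ)/def2-TZVP//B3LYP-D3(BJ)/def2-SVP moves the barrier, counted from the separated molecules, by 1.0 kcal/mol: the two values count as about the same; both barriers are in electronic energy in the gas phase.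

For the heights themselves, the barrier in electronic energy above the separated molecules in the gas phase, always with the saddle point and the minima on both sides as optimised at B3LYP-D3(BJ)/def2-SVP, comes to 16.9 kcal/mol at B3LYP-D3(BJ)/def2-SVP, 17.1 kcal/mol at B3LYP-D3(BJ)/6-31G(d), 14.0 kcal/mol at PBE0-D3(BJ)/def2-SVP and 17.9 kcal/mol at PBE0-D3(BJ)/def2-TZVP.

Now the two ends of the path, reactants on one side and the product on the other. The calculation starts with a reaction energy of -16.8 kcal/mol between the separate, relaxed molecules of the two sides, in electronic energy at B3LYP-D3(BJ)/def2-SVP in the gas phase. Next in the same order of levels comes a reaction energy of -15.9 kcal/mol between the separate, relaxed molecules of the two sides, in electronic energy at B3LYP-D3(BJ)/6-31G(d)//B3LYP-D3(BJ)/def2-SVP in the gas phase. The third entry in my notes is a reaction energy of -26.4 kcal/mol between the separate, relaxed molecules of the two sides, in electronic energy at PBE0-D3(BJ)/def2-SVP//B3LYP-D3(BJ)/def2-SVP in the gas phase. The fourth entry is a reaction energy of -20.1 kcal/mol between the separate, relaxed molecules of the two sides, in electronic energy at PBE0-D3(BJ)/def2-TZVP//B3LYP-D3(BJ)/def2-SVP in the gas phase.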